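`C[CH:8]([CH3:4])[C:7](N)(N)[O:5]N`

C7-C4 and C8-O5 have to form, and C8-C4 and C7-O5 have to break, in `C[CH:8]([CH3:4])[C:7](N)(N)[O:5]N>>C[C@@H:8]([O:5]N)[C:7](N)(N)[CH3:4]`. The bonds that change in this step: a carbon-carbon bond forms, a carbon-oxygen bond forms, a carbon-carbon bond breaks and a carbon-oxygen bond breaks; the members of its class, steps that start from one molecule, drawn from two public data sets and recomputed here, share this pattern. The class takes in which changing bonds share an atom and leaves out all else in a structure; in size the members go up to 10 non-hydrogen atoms. The reactant is an acyclic molecule built on two directly bonded saturated carbons, C7 and C8. C7 bears two amino groups and the oxygen O5, and O5 carries a further amino group on its other side. C8 bears one hydrogen and two methyl groups. One of these methyl groups is C4; the other carries no label. At the saddle point C4, O5, C7 and C8 form a ring of four atoms. C7-C4 is a new bond in the product, and C4 is now a methyl group on C7, beside the two amino groups. C8-O5 is the other new bond, and it places the oxygen, with its amino group, on C8. C8 now bears four different groups, a hydrogen, a methyl group, the oxygen and C7, and the product is drawn with a defined configuration at that centre. Both barriers are electronic energies in the gas phase, counted from the minimum at the reactant end of the path, on geometries from B3LYP-D3(BJ)/def2-SVP. Between B3LYP/def2-SVP and B3LYP-D3(BJ)/def2-SVP this step's barrier moves by -1.2 kcal/mol: from 83.6 kcal/mol to 82.4 kcal/mol. The 95 steps of its class computed alike show -0.6 kcal/mol in the median for that change, eight of ten between -1.2 kcal/mol and 0.0 kcal/mol: this step lies at the lower edge of that span. The barrier at B3LYP/def2-SVP with the class's median added came within 0.6 kcal/mol of the barrier at B3LYP-D3(BJ)/def2-SVP in eight of ten or more of these steps: allow for as much on a next step of the class. Taken as it is, this step's barrier at B3LYP/def2-SVP misses the one at B3LYP-D3(BJ)/def2-SVP by 1.2 kcal/mol; adding the median gives 83.0 kcal/mol and leaves 0.6 kcal/mol: within the allowance. This step belongs to the 95 steps counted.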